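`Fc1cccc([C:3]#[N+:7][O-:5])c1.COC[C:9]#[CH:8]>>COC[c:9]1[c:3](-c2cccc(F)c2)[n:7][o:5][cH:8]1`

`Fc1cccc([C:3]#[N+:7][O-:5])c1.FC(F)(F)[C:9]#[CH:8]>>Fc1cccc(-[c:3]2[n:7][o:5][cH:8][c:9]2C(F)(F)F)c1`

As drawn, from left to right, either reaction is a 1,3-dipolar cycloaddition of a nitrile oxide to an alkyne.

Both the methoxymethyl member and the trifluoromethyl member start from the same nitrile oxide. It is a benzene ring carrying one fluorine, meta to a side chain made of the three atoms C3, N7 and O5. C3 sits on the ring, C3-N7 is drawn as a triple bond, N7 carries the positive charge and O5 the negative one. The partner in both members is a terminal alkyne, with the triple bond C9-C8 and a hydrogen on C8. Two bonds form: C3-C9 joins the nitrile oxide carbon to the substituted alkyne carbon, and O5-C8 joins the oxygen to the terminal alkyne carbon. No bond breaks. C3-N7 is a double bond in the drawn product, and so is C9-C8.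

The one thing I change is the group on C9. In the methoxymethyl member it is a methoxymethyl group, joined through its methylene carbon. In the trifluoromethyl member it is a trifluoromethyl group, joined through the carbon that bears the three fluorines. Either way the group sits directly on an atom that gains a bond. The product in each member is a neutral isoxazole, a ring of five atoms: C3, N7, O5, C8 and C9. The aryl ring stands on C3, and C8 keeps its hydrogen.

Electronic energy and the level B3LYP-D3(BJ)/def2-SVP apply to every barrier here; one set of geometries, from the gas phase, serves both media; gaps of 1.0 kcal/mol or less are left uncalled; for either member a barrier is the height above the separated molecules.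

In the gas phase the barrier is 9.8 kcal/mol for the methoxymethyl member and 7.2 kcal/mol for the trifluoromethyl member; the trifluoromethyl member's is the lower by 2.6 kcal/mol.

The methoxymethyl member comes to a barrier of 11.9 kcal/mol in a conductor-like polarizable continuum model of acetonitrile, the trifluoromethyl member to one of 9.2 kcal/mol; between the two lies a gap of 2.7 kcal/mol, the trifluoromethyl member being the lower.

The methoxymethyl member's barrier moves by +2.1 kcal/mol from the gas phase to the conductor-like model of acetonitrile, the trifluoromethyl member's by +2.0 kcal/mol; the gap between the two, counted as the trifluoromethyl member's barrier less the methoxymethyl member's, changes from -2.6 kcal/mol to -2.7 kcal/mol, by 0.1 kcal/mol.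

For the 182 pairs counted in this class, which 139 reactions make up, by size, the median move is 2.0 kcal/mol for a barrier and 0.3 kcal/mol for a gap, and eight gaps of ten move by 0.9 kcal/mol or less; counted over the 99 pairs whose gap is called in the gas phase: the same order in the conductor-like model of acetonitrile in 86, the other order in none, too close to call in 13; the count takes in this pair too.

If a further pair of this class is in question, carry the gap over from the gas phase to the conductor-like model of acetonitrile unchanged and allow 0.9 kcal/mol, which covers eight cases of ten; a barrier by itself moves by 2.0 kcal/mol in the median, at least twice as far as a gap (0.3 kcal/mol); how true the continuum model is lies outside these numbers.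

This pair's gap moves by 0.1 kcal/mol, within the allowance of 0.9 kcal/mol; the trifluoromethyl member has the lower barrier in the gas phase and in the conductor-like model of acetonitrile alike: the order holds.

How often such an estimate holds was counted on some computed cases of the class; for further cases it may hold less often.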